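What a forecaster had in hand for this step was the pair of structures, the list of bonds that change, the level of theory and the medium; what it lacked was every number of the calculation. The step as drawn is `C/[N:8]=[N:9]\[NH:6][CH2:2]O>>C/[N:8]=[N+:9](\[NH-:6])[CH2:2]O`. On the left stands a chain of three nitrogens: N8 carries a methyl group and is doubly bound to the central N9, and N9 is singly bound to N6. N6 carries one hydrogen and the hydroxymethyl carbon C2. On the right, C2 sits on N9, which bears a formal positive charge, and N6 bears a formal negative charge. The C2-N6 bond breaks and the C2-N9 bond forms.

From the structures one would expect the answer to hinge on two things: the difficulty of the shift and the energy of the product. The forecaster pictured a tight three-membered arrangement in which C2 was partly bound to both N6 and N9. The forecaster reasoned that such a shift would be electronically awkward. The migrating carbon would have to carry a good deal of positive character while the two nitrogens shared a pair of electrons. The forecaster judged that a product with separated charges would lie well above the neutral reactant. The forecaster concluded that the transition state would be late and would resemble that product. The forecaster reasoned that the lone pair of the hydroxyl group would donate into the electron-poor migrating carbon and would lower the barrier somewhat. The forecaster judged that this help would offset only part of the difficulty of a three-centre shift. From that balance the forecaster inferred a value for the barrier. The forecaster assumed a stretched C2-N6 distance and a compact C2-N9 distance at the saddle point, with the forming bond already the shorter of the two.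

Now the calculation. The breaking bond begins as C2-N6 at 1.48 Å at the reactant end of the path. The path has a single stage, and its saddle point has a single imaginary frequency of 595i cm-1. The structure at that saddle point has C2-N6 at 2.33 Å at the transition state. The forecast of 2.05 Å for C2-N6 is 0.28 Å shorter than the calculated value. On the forming side stands C2-N9 at 2.14 Å: the forecast of 1.85 Å for C2-N9 is 0.29 Å shorter than the calculated value. The new bond ends as C2-N9 at 1.51 Å at the product end of the path.

The height of the saddle point comes next. Barriers are counted from the minimum at the reactant end of the path; unless something else is named they are given in electronic energy, in the gas phase, at M06-2X/def2-TZVP//B3LYP-D3(BJ)/def2-SVP. On the geometries optimised at B3LYP-D3(BJ)/def2-SVP, the saddle point's and those of the minima on both sides, the barrier in electronic energy above the minimum at the reactant end of the path in the gas phase comes to 61.4 kcal/mol at B3LYP-D3(BJ)/def2-SVP, 65.4 kcal/mol at ωB97M-V/def2-TZVP and 67.3 kcal/mol at M06-2X/def2-TZVP. The blind forecast of 42.0 kcal/mol for the barrier in electronic energy above the minimum at the reactant end of the path at M06-2X/def2-TZVP//B3LYP-D3(BJ)/def2-SVP in the gas phase lies 25.3 kcal/mol under the calculated value. The energy balance of the step is a reaction energy of 2.0 kcal/mol in electronic energy between the minima at the two ends of the path at M06-2X/def2-TZVP//B3LYP-D3(BJ)/def2-SVP in the gas phase. At this level the product lies closer in energy to the reactant than the forecaster expected.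

Bonding remains to be examined: the bond orders are of Wiberg's kind, in the IAO basis and the charges are IAO charges, at B3LYP-D3(BJ)/def2-SVP. For the two bonds that form and break, the saddle point shows C2-N6 with a bond order of 0.31 at the transition state and C2-N9 with a bond order of 0.29. Along the nitrogen chain the calculation has N6-N9 with a bond order of 1.29 and N9-N8 with a bond order of 1.65. As for the motion of the atoms at the saddle point, C2-N6 makes up 82% of the stretching of the two forming and breaking bonds in the imaginary mode, while C2-N9 makes up 18% of the stretching of the two forming and breaking bonds in the imaginary mode. In terms of progress, C2-N6 has made 71% of its change in bond order at the transition state, and C2-N9 has made 32% of its change in bond order. C2-N6 is further along than C2-N9 at the transition state. On average the two forming and breaking bonds stand at 51% of their change in bond order at the transition state. The blind forecast that the transition state would be late does not hold: this is a central transition state.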